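Two bonds have to form and one has to break in the addition drawn as `Clc1ccccc1[N:5]=[C:2]=[N:1]c1ccccc1Cl.[O:4]=[CH:6][OH:10]>>Clc1ccccc1[NH:5]/[C:2](=[N:1]/c1ccccc1Cl)[O:4][CH:6]=[O:10]`: N5-H10 and C2-O4 form, and O10-H10 breaks. H10 moves from O10 to N5, O4 binds C2, N5-C2 drops to a single bond, and C6-O10 rises to a double bond while O4-C6 drops to a single bond. The second member of the pair is the same reaction of `Clc1ccc([N:5]=[C:2]=[N:1]c2ccc(Cl)cc2)cc1`. One thing differs between `Clc1ccccc1[N:5]=[C:2]=[N:1]c1ccccc1Cl` and that molecule: the place of the chlorine on the aryl ring carried by N5, and on the identical ring carried by N1. N5 gains a bond, and the ring is attached directly to it. In the 2-chlorophenyl member the chlorine stands on the ring carbon next to the one bound to N5, in the 4-chlorophenyl member on the ring carbon opposite it. How high is the barrier in each member, and which of the three bonds responds to the shift of the chlorine atoms?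

What follows is electronic energy at ωB97M-V/def2-TZVP on geometries from B3LYP-D3(BJ)/def2-SVP in the gas phase, with each barrier counted from the separated molecules, wherever nothing else is named. Going from the 4-chlorophenyl member to the 2-chlorophenyl member raises the barrier in electronic energy above the separated molecules at ωB97M-V/def2-TZVP//B3LYP-D3(BJ)/def2-SVP in the gas phase by 2.0 kcal/mol, from 8.9 kcal/mol to 10.9 kcal/mol.

The transition states come next, and the bond orders are of Wiberg's kind, in the IAO basis and the charges are IAO charges, at B3LYP-D3(BJ)/def2-SVP. The group stands on N5. The next bond to ask about is N5-H10, and with it the charges on the atoms around it. The two members are about the same in the share of its change in bond order that N5-H10 has made, the charge on N5, the charge on C2 and the charge on H10, all at the transition state. The bond that hands over H10 is O10-H10. The share of its change in bond order that O10-H10 has made at the transition state of the 4-chlorophenyl member, 56%, is larger than that at the transition state of the 2-chlorophenyl member, 50%. Set against N5-H10, O10-H10 and N5-H10 are about equally far along at the transition state of the 4-chlorophenyl member, and at the transition state of the 2-chlorophenyl member, N5-H10 and O10-H10 are about equally far along. How far has C2-O4, the new bond to the central carbon, come? C2-O4 has covered 26% of the way to its product bond order at the transition state of the 4-chlorophenyl member, and C2-O4 has covered 31% of the way to its product bond order at the transition state of the 2-chlorophenyl member. N5-H10 is further along than C2-O4 at the transition state of the 4-chlorophenyl member, and O10-H10 is further along than C2-O4 at the transition state of the 4-chlorophenyl member. What charge do the two oxygens on C6 carry? The charge on O4 at the transition state of the 2-chlorophenyl member, -0.48 e, is more positive than that at the transition state of the 4-chlorophenyl member, -0.51 e, and the charge on O10 at the transition state of the 2-chlorophenyl member, -0.45 e, is more positive than that at the transition state of the 4-chlorophenyl member, -0.48 e. Along the path, the transition state is central in both members. At the end of the step, the reaction energy in electronic energy between the separate, relaxed molecules of the two sides at ωB97M-V/def2-TZVP//B3LYP-D3(BJ)/def2-SVP in the gas phase for the 4-chlorophenyl member, -15.6 kcal/mol, is higher than that for the 2-chlorophenyl member, -17.1 kcal/mol. Set side by side once more, the barrier in electronic energy above the separated molecules at B3LYP-D3(BJ)/def2-SVP in the gas phase for the 4-chlorophenyl member, 1.7 kcal/mol, is lower than that for the 2-chlorophenyl member, 4.3 kcal/mol.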